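Question: for the step `C=[C:1]([NH:2]C)[CH2:8][C:4]#N>>C=[C:1]=[CH2:8].C[NH:2][C:4]#N`, which bonds change, how far has each come at the saddle point, and how high is the barrier?

Read the drawn structures before anything else. The reactant `C=[C:1]([NH:2]C)[CH2:8][C:4]#N` has a central carbon, C1, that carries three things: a terminal methylene group joined to it by a double bond, the methylamino nitrogen N2, and the methylene carbon C8. C8 in turn bears the cyano carbon C4, which is triply bonded to its own nitrogen. N2 carries one hydrogen and one methyl group. The products are `C=[C:1]=[CH2:8]` and `C[NH:2][C:4]#N`. Setting the two sides next to each other gives the list of changes. N2-C4 forms. C8-C4 breaks. N2-C1 breaks. C8-C1 rises to a double bond. The four reacting atoms N2, C1, C8 and C4 make up a ring of four atoms at the transition state, and one molecule gives two.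

What would one expect from these structures alone? The forecaster reasoned that a four-membered cyclic arrangement should be electronically unfavourable for a thermal step. It reasoned further that the nitrogen would have to give up its conjugation with the neighbouring carbon-carbon double bond. The forecaster concluded that both factors should make the barrier large. The forecaster pictured the nitrogen lone pair as the nucleophile and the cyano carbon as the electrophile, so that the approach of these two atoms should be the main motion. The forecaster therefore expected the forming nitrogen-carbon bond to be further along than the breaking one at the transition state. It reasoned that the breaking bond would be stretched only moderately, since the forecaster thought it short and partly double in the reactant. The forming contact was expected to be fairly short.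

Now the geometry of the transition state. The calculation gives N2-C4 at 1.48 Å and C8-C4 at 1.78 Å and N2-C1 at 2.09 Å at the transition state. On the forming bond: the forecast of 1.85 Å for N2-C4 is 0.37 Å longer than the calculated value. On the breaking bond at nitrogen: the forecast of 1.95 Å for N2-C1 is 0.14 Å shorter than the calculated value and counts as a hit.

How far has each bond changed there? A convention is needed to answer that: the bond orders are of Wiberg's kind, in the IAO basis and the charges are IAO charges, at B3LYP-D3(BJ)/def2-SVP on the data set's geometries. On the three bonds that form or break: N2-C4 stands at 74% of its change in bond order at the transition state, N2-C1 stands at 66% of its change in bond order, and C8-C4 stands at 44% of its change in bond order. The carbon-carbon bond that breaks can be set against each of the two bonds at nitrogen: N2-C4 is further along than C8-C4 at the transition state, and N2-C1 is further along than C8-C4 at the transition state. The bond orders themselves show the same side of the ring, because the bond order of C8-C4 at the transition state, 0.59, is larger than that of N2-C1, 0.37. The fourth side of the ring appears as C8-C1 with a bond order of 1.29 at the transition state. On the two bonds at nitrogen: the blind forecast that N2-C4 would be further along than N2-C1 at the transition state has the numbers leaning in its favour: they put N2-C4 ahead, though not by enough on every measure for a firm call. For the ring as a whole, on average the three forming and breaking bonds stand at 61% of their change in bond order at the transition state, and the saddle point is late.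

Where does the charge sit in the ring? The calculation puts -0.30 e on N2 at the transition state and -0.37 e on C8, and on the two remaining ring atoms it puts 0.16 e on C4 and 0.13 e on C1.

Only now the energies, and a word on how they are counted: energies are given in electronic energy at B3LYP-D3/TZVP in the gas phase, unless something else is named, and a barrier is counted from the reactant as the data set optimised it on its own. The energies are the RGD1 data set's own, at B3LYP-D3/TZVP; the set assigned the saddle point to this reaction with a trained classifier and reports no path followed from it at a DFT level; bond orders and charges are ours, at B3LYP-D3(BJ)/def2-SVP on the data set's geometries. For the forward direction the calculation gives a barrier in electronic energy at B3LYP-D3/TZVP in the gas phase (above the reactant as the data set optimised it on its own) that comes to 90.9 kcal/mol. On the height of the barrier: the blind forecast of 50.0 kcal/mol for the barrier in electronic energy at B3LYP-D3/TZVP in the gas phase (above the reactant as the data set optimised it on its own) lies 40.9 kcal/mol under the calculated value. Comparing the two sides, the calculation gives a reaction energy in electronic energy at B3LYP-D3/TZVP in the gas phase (between the molecules of the two sides, each as the data set optimised it on its own) that comes to 39.0 kcal/mol. For the way back, from the two products to the reactant, the calculation gives a reverse barrier in electronic energy at B3LYP-D3/TZVP in the gas phase (above the separate products, each as the data set optimised it on its own) that comes to 52.0 kcal/mol.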